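Three nitrogens in a row, each with one methyl group, meet an alkene with one methyl group at one end: `C/[N:5]=[N+:8](\C)[N-:2]C.C[CH:6]=[CH2:9]>>C[N:5]1[N:8](C)[N:2](C)[C@@H:6](C)[CH2:9]1`.

Which groups stand on the reacting atoms? In the chain, N5 carries a methyl group and is drawn with a double bond to N8. N8 carries the second methyl group and the formal positive charge. N2 carries the third methyl group and the formal negative charge. On the alkene, C6 bears a methyl group and one hydrogen, while C9 is a methylene end with two hydrogens.

Which atoms join? The ends of the nitrogen chain are N5 and N2, and the ends of the double bond are C9 and C6. The arrow pairs them one way: N5 meets the methylene end C9, and N2 meets the methyl-bearing carbon C6. N5-C9 forms and N2-C6 forms in the same step, so two new bonds link the chain to the alkene.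

What becomes of the double bonds and the formal charges? N5-N8 drops to a single bond, and C9-C6 drops to a single bond. N8-N2 is drawn as a single bond on both sides of the arrow. The product is drawn neutral, with no formal charge on N8 or N2.

What does the product look like? It is a saturated ring of five members, three nitrogens and two carbons, in the sequence N5, N8, N2, C6, C9. Each nitrogen keeps its methyl group. C6 holds a methyl group, a hydrogen, N2 and C9, and the product is drawn with one configuration at this carbon.

What shape does the step take at its saddle point? There the reacting atoms form a ring of five atoms, and the arrangement is endo.

How high is that saddle point?

No structure was relaxed in a solvent: each number there rests on single points at the gas-phase geometries and is set against the gas phase; energies are electronic, at B3LYP-D3(BJ)/def2-SVP, the barrier counted from the complex of the two partners; 0.5 kcal/mol or less counts as about the same. The calculation gives this ring closure a barrier of 23.0 kcal/mol in the gas phase. In acetonitrile the conductor-like model raises the barrier by 1.3 kcal/mol and SMD raises it by 0.6 kcal/mol. In toluene the conductor-like model raises the barrier by 0.7 kcal/mol and SMD lowers it by 0.1 kcal/mol: the second counts as about the same as in the gas phase. In the conductor-like model the barrier comes out 0.6 kcal/mol higher in acetonitrile than in toluene.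

What becomes of the charge on the atoms that react? The charges are IAO charges. The labelled atoms are the chain nitrogens N5, N8 and N2 and the alkene carbons C6 and C9: N5-C9 and N2-C6 form, while N5-N8 and C9-C6 drop to a single bond. The labelled atoms bear 0.30 e less charge, whatever its sign, at the transition state than at the reactant end of the path. Of every 100 steps computed alike whose labelled atoms bear over 0.10 e less charge, signs aside, at the transition state, acetonitrile in the conductor-like model lowers the barrier in 30, leaves it about the same in 35 and raises it in 35: this step is one of the 35 with the higher barrier; in SMD acetonitrile raises this step's barrier.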